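`C[C:3]1(C)[O:7][CH:8]=[C:5]1c1cccc(C(F)(F)F)c1>>C[C:3](C)=[C:5](c1cccc(C(F)(F)F)c1)[CH:8]=[O:7]`

`C[C:3]1(C)[O:7][CH:8]=[C:5]1C(=O)C(F)(F)F>>C[C:3](C)=[C:5](C(=O)C(F)(F)F)[CH:8]=[O:7]`

The two reactions drawn here belong to one class: read from left to right, each is a four-electron ring opening of a 2H-oxete.

Same in the 3-(trifluoromethyl)phenyl member and the trifluoroacetyl member: the core. Each starts from a four-membered ring of one oxygen and three carbons, with one double bond in the ring. Going round by labels: C3 carries two methyl groups and is bonded to O7; O7 is bonded to C8; C8 carries one hydrogen and is double-bonded to C5; C5 closes back onto C3. In both, O7-C3 breaks, and no bond forms between atoms that were apart. O7-C8 rises to a double bond, C5-C3 rises to a double bond, and C8-C5 drops to a single bond. So the ring opens to a chain running C3, C5, C8, O7.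

One group differs: the substituent on C5. In the 3-(trifluoromethyl)phenyl member, C5 carries a benzene ring, with a trifluoromethyl group meta to the link. In the trifluoroacetyl member, C5 carries a carbonyl carbon that bears a trifluoromethyl group. C5 is an end of both C5-C3 and C8-C5, and it is bonded to C3, one end of the breaking bond.

Each product is an open-chain unsaturated aldehyde, with C8 as the aldehyde carbon and the two methyl groups still on C3. On C5, the trifluoroacetyl member's product holds a ketone carbonyl beside the aldehyde, and the 3-(trifluoromethyl)phenyl member's product holds its substituted benzene ring.

Both members' barriers are counted from the reactant at its lowest located minimum; gaps of 1.0 kcal/mol or less are left uncalled; the geometries come from the gas phase for both media; all barriers here are electronic energies from one level, B3LYP-D3(BJ)/def2-SVP. The 3-(trifluoromethyl)phenyl member's barrier stands at 24.2 kcal/mol and the trifluoroacetyl member's at 18.9 kcal/mol in the gas phase, a gap of 5.3 kcal/mol with the trifluoroacetyl member as the lower. The 3-(trifluoromethyl)phenyl member comes to a barrier of 22.2 kcal/mol in a conductor-like polarizable continuum model of acetonitrile, the trifluoroacetyl member to one of 16.5 kcal/mol; the gap is 5.7 kcal/mol, and the lower barrier is the trifluoroacetyl member's. The change from the gas phase to the conductor-like model of acetonitrile moves the 3-(trifluoromethyl)phenyl member's barrier by -2.0 kcal/mol and the trifluoroacetyl member's by -2.4 kcal/mol: the gap (the trifluoroacetyl member's barrier less the 3-(trifluoromethyl)phenyl member's) goes from -5.3 kcal/mol to -5.7 kcal/mol and so moves by 0.4 kcal/mol. Taking the counted pairs of the class together, 368 pairs of 264 reactions, the same change of medium moves a barrier by 1.8 kcal/mol in the median and a pair's gap by 0.4 kcal/mol, sizes without sign; eight of ten gaps move by 0.9 kcal/mol or less; 296 of the pairs have a gap that is called in the gas phase: in the conductor-like model of acetonitrile the order is kept in 287 of these, turned round in none and too close to call in 9; this pair is one of those counted. Where a further pair of the class comes in, the gap in the conductor-like model of acetonitrile is usually found within 0.9 kcal/mol of the gap in the gas phase; against a gap's 0.4 kcal/mol, a barrier's own median move is 1.8 kcal/mol: twice as much or more; these numbers leave aside how near the continuum model comes to the truth. With 0.4 kcal/mol, the move of this pair's gap lies within the allowance of 0.9 kcal/mol; the order of the two holds, with the trifluoroacetyl member the lower in the gas phase as in the conductor-like model of acetonitrile.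

How often such an estimate holds was counted on some computed cases of the class; for further cases it may hold less often.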